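Look at the drawn structures before anything else: `C12=C(C(c3c(C1=O)cccc3)=O)SC[C@@]21NC([C@H](C[OH:6])NC1=O)=O.C[C:8](=O)[n+:9]1ccc(N(C)C)cc1.CC(C(=O)[O-:5])C>>C1[C@@]2(NC(=O)[C@H](C[O:6][C:8](=O)C)NC2=O)C2=C(C(=O)c3ccccc3C2=O)S1.[OH:5]C(=O)C(C)C.c1cc(N(C)C)cc[n:9]1`. What do you have on the left? The substrate carries a six-membered ring with two amide groups, and on that ring stands a methylene group bearing the hydroxyl group, O6-H6. In the acetyl dimethylaminopyridinium, the acetyl carbon C8 is bonded to the ring nitrogen N9, which carries the formal positive charge. The isobutyrate is the third partner, with its negative charge drawn on O5. What differs on the right? There C8 is bonded to O6, the former H6 is bonded to O5, and N9 is a neutral pyridine nitrogen. So O6-C8 forms and H6-O5 forms, while C8-N9 breaks and O6-H6 breaks.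

In kind, the step is an acyl transfer from an acyl pyridinium ion to an alcohol, with a carboxylate taking the proton.

What can you reason from the drawing alone? The forecaster had the drawings, the changing bonds, the method and the questions, but no number. The forecaster reasoned that the acetyl dimethylaminopyridinium was a very strong acylating agent and that the neutral pyridine was an excellent leaving group. It thought that donation from the dimethylamino group would temper the electrophilicity of the cation somewhat. The forecaster judged the main cost in the gas phase to be the electrostatic hold on the reactant ion pair. It reasoned that the charge would have to be reorganised as the carboxylate was neutralised. The transition state should remain a compact ion pair, and the forecaster argued that the proton transfer would offset the positive charge developing on O6. The forecaster inferred a barrier from these costs.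

And the proton? An alcohol should be a weaker acid than a carboxylic acid in the gas phase, and the forecaster reasoned that this alone would argue for a late transfer. The forecaster reasoned that O6 would gain oxonium character as its bond to C8 formed and would become far more acidic. It concluded that the proton should stand past the midpoint towards the carboxylate at the transition state.

Now turn to the calculation. The origin of the energies and geometries is OrbMol v2 (a neural network potential). The potential aims to copy ωB97M-V/def2-TZVPD. A small network taught on like steps at the potential's target DFT level adjusted the electronic energies and left the geometries unchanged. The scale is gas-phase electronic energy, from the minimum at the start of the path; at the start of the path the molecules lie together as one complex.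

How high does the barrier lie, then? The computation returns a barrier of 7.0 kcal/mol. The blind forecast of 11.0 kcal/mol for the barrier lies 4.0 kcal/mol over the calculated value. One arrangement and conformer of the partners was followed, and a lower one may exist.

What about the energy of the whole step? Here you have a reaction energy that comes to -17.4 kcal/mol, between the two end minima, with the products still together as one complex.

Next, the geometry, picture by picture. In the reactants you read C8-N9 at 1.46 Å at the path's reactant end and O6-H6 at 1.01 Å at the reactant end. In the products you read O6-C8 at 1.37 Å at the end of the path and H6-O5 at 0.98 Å at the product end of the path.

The bond orders are Wiberg values, by GFN2-xTB.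

What lies between those two pictures? Around C8, the transition state has O6-C8 of length 2.11 Å at the saddle point and C8-N9 at 1.51 Å at the saddle. Those two bonds carry an O6-C8 bond order of 0.24 and a C8-N9 bond order of 0.85. Around H6, you find an H6-O5 bond order of 0.55 and an O6-H6 bond order of 0.28.

How long are those two bonds to the proton? The optimised structure has H6-O5 at 1.12 Å at the transition state. The forecast of 1.13 Å for H6-O5 is 0.01 Å longer than the calculated value.

And O6-H6? The saddle point shows O6-H6 at 1.31 Å. The guess of 1.30 Å for O6-H6 is 0.01 Å shorter than the calculated value. The electronic energies include no zero-point energy, while a hydrogen moves in this step. At the end of this path the pyridine has left the carbon; a shallow tetrahedral adduct on the way is not ruled out at the reference level.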